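Seeing the structures, the forecaster thought of charges poorly stabilised in the gas phase. The step as drawn is `CNC(=O)[C@H](CO)[N@H+:2](Cc1ccc(OCc2cccc(F)c2)cc1)[C@@:9](Oc1ccccc1)(OC(C)(C)C)[O-:3].c1ccc[nH:1][c:8]1=[O:11]>>c1ccccc1O[C@@:9](OC(C)(C)C)([N:2](Cc1ccc(cc1)OCc1cc(F)ccc1)[C@H](C(NC)=O)CO)[OH:3].[OH:11][c:8]1[n:1]cccc1`. The step is a proton relay by way of 2-pyridone which converts a zwitterionic tetrahedral adduct into the neutral form. In the substrate, N2 carries H2 and a formal positive charge, while O3 carries a formal negative charge. Both atoms are bonded to C9, which also bears a phenoxy group and a tert-butoxy group. N2 also carries a substituted benzyl group and a carbon bearing the methylamide and hydroxymethyl groups. The pyridone carries H1 on N1 and has O11 as its carbonyl oxygen on C8. In the products, O3 holds the former H1, O11 holds the former H2, and the ring bears a hydroxyl group at C8. Two bonds form, O3-H1 and H2-O11, and two break, N2-H2 and N1-H1.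

The forecaster reasoned that the alkoxide at O3 would be very basic and the ammonium at N2 very acidic. The forecaster thought the phenoxy and tert-butoxy oxygens would temper the alkoxide only slightly. It pictured the pyridone bridging the two charged sites in a cyclic array that should need little reorganisation. The forecaster expected neutralising the charges to release much energy, even after paying for what it mistook for the less favourable tautomer; in the gas phase the free hydroxypyridine is slightly more stable than the pyridone. The barrier should then be mostly the cost of compressing the heavy-atom framework and moving the protons together. The forecaster judged the alkoxide to be the strongest driving partner, so H1 should be the more advanced proton at the saddle point, with N1-H1 clearly stretched. The forecaster reasoned that O11 would become strongly basic only once the pyridone had lost H1. H2 should therefore remain mostly on N2, while it should reach well toward O11.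

The neural network potential OrbMol v2 gave the energies and geometries. For the energies that follow, the measure is gas-phase electronic energy, from the reactant-side minimum; at the reactant end the molecules lie together as a single complex. The calculation finds a barrier of 9.7 kcal/mol. The blind guess of 3.5 kcal/mol for the barrier came out 6.2 kcal/mol too low. The start is one located arrangement of the partners, in one conformer, which need not be the lowest.

Now the bonds themselves. GFN2-xTB supplied the Wiberg bond orders. Around H1 the saddle point shows a bond order of 0.25 for O3-H1 in the transition state and a bond order of 0.63 for N1-H1. Around H2 the picture has a bond order of 0.28 for N2-H2 and a bond order of 0.57 for H2-O11. The guesses that H1 would be the more advanced proton and that H2 would remain mostly on N2 did not hold. Among the heavy atoms there are a bond order of 1.20 for C9-O3, a bond order of 0.85 for N2-C9 and a bond order of 1.30 for O11-C8.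

Distances complete the picture. In the reactant both protons sit on nitrogen, with N2-H2 at 1.04 Å at the start of the path and an N1-H1 distance of 1.04 Å at the path's start. Around H1 the calculation places an O3-H1 distance of 1.38 Å in the transition state and an N1-H1 distance of 1.13 Å in the transition state. The guess of 1.25 Å for N1-H1 ended up 0.12 Å too long. Around H2 the computed structure has an N2-H2 separation of 1.45 Å at the saddle and an H2-O11 distance of 1.12 Å in the transition state. The forecast of 1.40 Å for H2-O11 ended up 0.28 Å too long. The potential imitates ωB97M-V with def2-TZVPD. The energy of the saddle point was lowered by three tenths of a kcal/mol, to agree with DFT on related steps. Zero-point energy is missing from the electronic energies, and a hydrogen moves in this step. A hydrogen bond that is not drawn joins the former H2 to a carbonyl oxygen of the substrate at the end.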